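`CC(=O)[C:1](C)=[N+:4]=[N-:7].[CH2:8]=[CH2:5]>>CC(=O)[C@@:1]1(C)[N:4]=[N:7][CH2:5][CH2:8]1`

`C[C:1](c1ccccc1)=[N+:4]=[N-:7].[CH2:8]=[CH2:5]>>C[C@:1]1(c2ccccc2)[N:4]=[N:7][CH2:5][CH2:8]1`

Each of the two reactions drawn here, read from left to right, is a 1,3-dipolar cycloaddition of a diazo compound to an alkene.

In the acetyl member and the phenyl member alike, the alkene is ethene, with methylene ends labelled C8 and C5, and the three-atom unit that adds to it is a diazo group, with C1 as its carbon, N4 as its central nitrogen and N7 as its terminal nitrogen. C1 carries a methyl group in both reactions. The bond changes are the same for the two members. C1-C8 forms and N7-C5 forms. C1-N4 drops to a single bond, and C8-C5 drops to a single bond. The one group that differs is the second substituent on C1. The acetyl member has an acetyl group there, its carbonyl carbon bonded directly to C1. The phenyl member has a phenyl ring there, joined to C1 through one ring carbon. C1 is one end of the new bond C1-C8: the changed group sits on an atom that takes up a bond, and it stays outside the ring that closes. Each product is a five-membered ring of C1, N4, N7, C5 and C8, with N4 and N7 joined by a double bond. In each product C1 is a ring carbon bonded to N4, C8, the methyl group and the acetyl or phenyl group.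

A barrier means, for both members, the height above the separated molecules; no structure is optimised anew in the solvent model: the geometries are the gas-phase ones; all barriers here are electronic energies from one level, B3LYP-D3(BJ)/def2-SVP; a gap is called only where it is larger than 1.0 kcal/mol.

The barriers in the gas phase are 13.2 kcal/mol for the acetyl member and 11.3 kcal/mol for the phenyl member; the gap is 1.9 kcal/mol, and the lower barrier is the phenyl member's.

In a conductor-like polarizable continuum model of acetonitrile the calculation gives 14.1 kcal/mol for the acetyl member and 11.9 kcal/mol for the phenyl member: the two lie 2.2 kcal/mol apart, and the phenyl member has the lower barrier.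

From the gas phase to the conductor-like model of acetonitrile the acetyl member's barrier moves by +0.9 kcal/mol and the phenyl member's by +0.6 kcal/mol; the gap between the two, counted as the phenyl member's barrier less the acetyl member's, changes from -1.9 kcal/mol to -2.2 kcal/mol, by 0.3 kcal/mol.

Over 120 counted pairs, made of 137 reactions of this class, the sizes of the moves have these medians: 0.8 kcal/mol for a barrier, 0.5 kcal/mol for a gap; for eight of ten gaps the move is 1.1 kcal/mol or less; among the 100 pairs with a called gap in the gas phase the order is the same in the conductor-like model of acetonitrile for 95, the other way round for none and too close to call for 5; this pair is among those counted.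

For a further pair of this class, the gap in the gas phase stands for the gap in the conductor-like model of acetonitrile, give or take 1.1 kcal/mol in eight cases of ten; against a gap's 0.5 kcal/mol, a barrier's own median move is 0.8 kcal/mol: more, but not twice as much; these numbers are on the change of medium alone, not on how true the continuum model is.

For this pair the gap's move is 0.3 kcal/mol: within the 1.1 kcal/mol of eight in ten; the pair's order holds: the phenyl member has the lower barrier in the gas phase and in the conductor-like model of acetonitrile.

How often such an estimate holds was counted on some computed cases of the class; for further cases it may hold less often.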